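`CO[B:7](OC)[CH2:3]/[CH:4]=[CH:2]/OC(F)(F)F`

Let us start with what stands on the board. Boron B7 carries two methoxy groups and sits on the methylene carbon C3; C3 is joined to C4, C4 is double-bonded to C2, and C2 bears the trifluoromethoxy group. The reaction as drawn is `CO[B:7](OC)[CH2:3]/[CH:4]=[CH:2]/OC(F)(F)F>>CO[B:7](OC)[C@H:2](OC(F)(F)F)[CH:4]=[CH2:3]`. As drawn, from left to right, this step is a 1,3-borotropic shift of an allylboron compound. Reading across, B7-C2 forms and B7-C3 breaks, while C3-C4 rises to a double bond and C4-C2 drops to a single bond. On the right, C2 carries both boron and the trifluoromethoxy group, and C3 is a methylene end.

What should this cost us? The forecaster pictured boron bridging C3 and C2 over C4. It reasoned that the empty p orbital on boron would accept density from the allyl pi system. The forecaster thought that the oxygen lone pairs of the methoxy groups would already fill part of that orbital. It concluded that the transition state would be correspondingly harder to reach. The forecaster expected the trifluoromethoxy group to make C2 a poorer partner for boron and to push the barrier up a little further.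

And the two ends? The forecaster reasoned that the reactant would have an internal double bond conjugated with the oxygen on C2. It reasoned that the product would have a terminal double bond but would gain a secondary carbon-boron bond and some donation from oxygen into boron, though it was mistaken about that last gain: the same methoxy groups donate in reactant and product, and the saturated C2 separates the trifluoromethoxy oxygen from boron. The forecaster concluded that these effects would nearly cancel and that the loss of the internal double bond and its conjugation would win slightly, leaving the step mildly uphill.

Now, how high is the climb? What follows is electronic energy at ωB97M-V/def2-TZVP on geometries from B3LYP-D3(BJ)/def2-SVP in the gas phase wherever nothing else is named, with each barrier counted from the reactant at its lowest located minimum. The calculation finds a barrier in electronic energy above the reactant at its lowest located minimum at ωB97M-V/def2-TZVP//B3LYP-D3(BJ)/def2-SVP in the gas phase that comes to 43.5 kcal/mol. The blind forecast of 32.0 kcal/mol for the barrier in electronic energy above the reactant at its lowest located minimum at ωB97M-V/def2-TZVP//B3LYP-D3(BJ)/def2-SVP in the gas phase lies 11.5 kcal/mol under the calculated value.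

We keep this saddle point and change the kind of energy. With zero-point energy in the count we have a barrier in electronic energy with zero-point energy above the reactant at its lowest located minimum at ωB97M-V/def2-TZVP//B3LYP-D3(BJ)/def2-SVP in the gas phase that comes to 42.4 kcal/mol. Enthalpy brings a barrier in enthalpy above the reactant at its lowest located minimum at ωB97M-V/def2-TZVP//B3LYP-D3(BJ)/def2-SVP in the gas phase that comes to 41.7 kcal/mol. Next on the board goes a barrier in free energy (harmonic, 1 atm) above the reactant at its lowest located minimum at ωB97M-V/def2-TZVP//B3LYP-D3(BJ)/def2-SVP in the gas phase that comes to 45.0 kcal/mol. Beside it we write a barrier in free energy (low modes after Grimme, 1 atm) above the reactant at its lowest located minimum at ωB97M-V/def2-TZVP//B3LYP-D3(BJ)/def2-SVP in the gas phase that comes to 43.8 kcal/mol.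

The standard state of a free energy names the reference pressure or concentration to which every species is referred, and for a dissolved species that reference is a fixed molar concentration. On that footing we note a barrier in free energy (harmonic, 1 M) above the reactant at its lowest located minimum at ωB97M-V/def2-TZVP//B3LYP-D3(BJ)/def2-SVP in the gas phase that comes to 45.0 kcal/mol. The last entry in this column is a barrier in free energy (low modes after Grimme, 1 M) above the reactant at its lowest located minimum at ωB97M-V/def2-TZVP//B3LYP-D3(BJ)/def2-SVP in the gas phase that comes to 43.8 kcal/mol.

Now we hold the geometries still and change the level. Keeping the structures of the saddle point and of the minima on both sides as B3LYP-D3(BJ)/def2-SVP gave them, the barrier in electronic energy above the reactant at its lowest located minimum in the gas phase is 44.6 kcal/mol at B3LYP-D3(BJ)/def2-SVP, 47.3 kcal/mol at B3LYP-D3(BJ)/def2-TZVP, 42.2 kcal/mol at M06-2X/def2-TZVP and 43.5 kcal/mol at ωB97M-V/def2-TZVP. We mark the two shifts on the board. In electronic energy in the gas phase, the change from B3LYP-D3(BJ)/def2-SVP to B3LYP-D3(BJ)/def2-TZVP//B3LYP-D3(BJ)/def2-SVP raises the barrier, counted from the reactant at its lowest located minimum, by 2.7 kcal/mol. Beside that arrow stands the other one: in electronic energy in the gas phase, the change from B3LYP-D3(BJ)/def2-SVP to M06-2X/def2-TZVP//B3LYP-D3(BJ)/def2-SVP lowers the barrier, counted from the reactant at its lowest located minimum, by 2.4 kcal/mol.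

Where does the step lead? The path ends with a reaction energy in electronic energy between the minima at the two ends of the path at ωB97M-V/def2-TZVP//B3LYP-D3(BJ)/def2-SVP in the gas phase that comes to 6.7 kcal/mol. We also note a reaction energy in electronic energy between the minima at the two ends of the path at B3LYP-D3(BJ)/def2-SVP in the gas phase that comes to 5.9 kcal/mol. The separate molecules show a reaction energy in electronic energy between the separate, relaxed molecules of the two sides at ωB97M-V/def2-TZVP//B3LYP-D3(BJ)/def2-SVP in the gas phase that comes to 2.6 kcal/mol. The blind forecast of 2.0 kcal/mol for the reaction energy in electronic energy between the separate, relaxed molecules of the two sides at ωB97M-V/def2-TZVP//B3LYP-D3(BJ)/def2-SVP in the gas phase lies 0.6 kcal/mol under the calculated value and counts as a hit.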